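A: Take `C[C@:3]1(Cl)[CH:9]=[CH:7][C:4]1=O`. C4-C3 has to break. C4-C7 rises to a double bond, C9-C3 rises to a double bond, and C7-C9 drops to a single bond.

B: What does each carbon carry at the start?

A: C3 bears the methyl group and the chlorine, C4 bears the carbonyl oxygen, and C7 and C9 bear one hydrogen each. The ring as drawn has four atoms.

B: And once the ring is open?

A: The carbons run as a chain from C3 through C9 and C7 to C4, and C4 carries two double bonds, one to the oxygen and one to C7. As drawn, the change is `C[C@:3]1(Cl)[CH:9]=[CH:7][C:4]1=O>>C/[C:3](Cl)=[CH:9]\[CH:7]=[C:4]=O`.

B: Do the bonds that change differ anywhere between the paths?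

A: The second path starts from `C[C@@:3]1(Cl)[CH:9]=[CH:7][C:4]1=O`, drawn with the same labels and a different stereo mark at C3 (the starting drawings are mirror images, and either enantiomer can take either path), and runs as `C[C@@:3]1(Cl)[CH:9]=[CH:7][C:4]1=O>>C/[C:3](Cl)=[CH:9]/[CH:7]=[C:4]=O`. The bonds named above are the ones in play there too.

B: Then the fork is one of name.

A: Yes. The E-alkene path ends at `C/[C:3](Cl)=[CH:9]\[CH:7]=[C:4]=O` and the Z-alkene path ends at `C/[C:3](Cl)=[CH:9]/[CH:7]=[C:4]=O`. The difference lies in the alkene at C9-C3.

B: That leaves three questions. Where on its path does each transition state stand? How high is each barrier? What distinguishes the two saddle points at C4-C3, C4 and C3?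

A: Start with the position along the path. For the bonds and charges, the bond orders are of Wiberg's kind, in the IAO basis and the charges are IAO charges, at B3LYP-D3(BJ)/def2-SVP. On position, the transition state is late in both paths.

B: Now the energies. How high does each path go?

A: On the energies, energies are given in electronic energy at ωB97M-V/def2-TZVP//B3LYP-D3(BJ)/def2-SVP in the gas phase and a barrier is counted from the reactant at its lowest located minimum, unless something else is named. From the Z-alkene path to the E-alkene path the barrier in electronic energy above the reactant at its lowest located minimum at ωB97M-V/def2-TZVP//B3LYP-D3(BJ)/def2-SVP in the gas phase goes down by 6.6 kcal/mol, from 35.4 kcal/mol to 28.8 kcal/mol.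

B: And which path does that comparison name?

A: The E-alkene path is favoured over the Z-alkene path, of the paths computed.

B: Does the gap show at the saddle points themselves? Take how far C4-C3 has gone, and the charges on C4 and C3.

A: The two paths are about the same in the share of its change in bond order that C4-C3 has made, the charge on C4 and the charge on C3, all at the transition state.

B: Then the products. How do the two reaction energies stand side by side?

A: The reaction energy in electronic energy between the reactant and the product, each at its lowest located minimum at ωB97M-V/def2-TZVP//B3LYP-D3(BJ)/def2-SVP in the gas phase on the E-alkene path, -3.2 kcal/mol, is higher than that on the Z-alkene path, -4.9 kcal/mol.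

B: And the two barriers at the level of the geometries?

A: The barrier in electronic energy above the reactant at its lowest located minimum at B3LYP-D3(BJ)/def2-SVP in the gas phase on the Z-alkene path, 32.1 kcal/mol, is higher than that on the E-alkene path, 25.4 kcal/mol.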